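In the azide `N#CC[N:3]=[N+:7]=[N-:1]`, N3 carries a methylene group that bears the cyano group, N7 is the central nitrogen with the positive formal charge, and N1 is the terminal nitrogen with the negative one. In the alkyne `COC(=O)C[C:4]#[CH:2]`, C4 carries a methylene group that bears the ester group, and C2 is the terminal carbon with its hydrogen. The reaction as drawn is `N#CC[N:3]=[N+:7]=[N-:1].COC(=O)C[C:4]#[CH:2]>>COC(=O)C[c:4]1[n:3](CC#N)[n:7][n:1][cH:2]1`. As drawn, from left to right, this step is a 1,3-dipolar cycloaddition of an azide to an alkyne. Two bonds form, N3-C4 and N1-C2, and they close a five-membered ring of C4, N3, N7, N1 and C2. N3 and C4 are neighbours in that ring, so the cyanomethyl group and the ester-bearing methylene group stand on adjacent ring atoms.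

The saddle point of this step and the minima on both sides were optimised at B3LYP-D3(BJ)/def2-SVP. How high is the barrier on the way to the ring, and what reaction energy goes with it? What do other levels give on this set of structures? Energies need a convention: unless something else is named, barriers are counted from the separated molecules and given in electronic energy, in the gas phase, at B3LYP-D3(BJ)/def2-SVP. The step over this saddle point has a barrier of 8.7 kcal/mol at B3LYP-D3(BJ)/def2-SVP in the gas phase, in electronic energy, above the separated molecules. For the whole step, the calculation gives a -79.7 kcal/mol reaction energy at B3LYP-D3(BJ)/def2-SVP in the gas phase, in electronic energy, between the separate, relaxed molecules of the two sides.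

The next level is a single point that differs from the geometry's own level in its basis set alone. The step now has a barrier of 7.4 kcal/mol at B3LYP-D3(BJ)/6-31G(d)//B3LYP-D3(BJ)/def2-SVP in the gas phase, in electronic energy, above the separated molecules. Its energy balance comes out as a -81.0 kcal/mol reaction energy at B3LYP-D3(BJ)/6-31G(d)//B3LYP-D3(BJ)/def2-SVP in the gas phase, in electronic energy, between the separate, relaxed molecules of the two sides. Set against B3LYP-D3(BJ)/def2-SVP, B3LYP-D3(BJ)/6-31G(d)//B3LYP-D3(BJ)/def2-SVP lowers the barrier, counted from the separated molecules, by 1.3 kcal/mol; both barriers are in electronic energy in the gas phase.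

The remaining level, also a single point on these structures, has another functional and another basis set. With it, the step has a barrier of 18.6 kcal/mol at M06-2X/def2-TZVP//B3LYP-D3(BJ)/def2-SVP in the gas phase, in electronic energy, above the separated molecules. The energy balance of the step comes out as a -74.9 kcal/mol reaction energy at M06-2X/def2-TZVP//B3LYP-D3(BJ)/def2-SVP in the gas phase, in electronic energy, between the separate, relaxed molecules of the two sides. Set against B3LYP-D3(BJ)/def2-SVP, M06-2X/def2-TZVP//B3LYP-D3(BJ)/def2-SVP raises the barrier, counted from the separated molecules, by 9.9 kcal/mol; both barriers are in electronic energy in the gas phase.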